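In the azimine `CC(=O)[N-:7]/[N+:6](C)=[N:1]/C`, N7 carries an acetyl group and a formal negative charge, N6 carries a methyl group and a formal positive charge, and N1 carries a methyl group. In the alkyne `CCO[C:3]#[CH:5]`, C3 bears an ethoxy group and C5 bears a hydrogen. The step joins the two: `CC(=O)[N-:7]/[N+:6](C)=[N:1]/C.CCO[C:3]#[CH:5]>>CCO[C:3]1=[CH:5][N:7](C(C)=O)[N:6](C)[N:1]1C`. As drawn, from left to right, this step is a 1,3-dipolar cycloaddition of an azimine to an alkyne. Two bonds form, N1-C3 and N7-C5, and N1-N6 drops to a single bond. C3-C5 is drawn triple on the left and double on the right. The product holds a five-membered ring.

From the structures one would expect the substituents to set the two ends of the dipole apart. The forecaster reasoned that the acetyl group would drain electron density from N7. It reasoned that N1 would be the more nucleophilic end. The ethoxy group should polarise the triple bond, with C3 electron-poor and C5 electron-rich. The pairing of N1 with C3 and N7 with C5 would then match nucleophile with electrophile at both ends, and the transition state should lie low. The forecaster judged that azimines would need little distortion to reach the transition state. The forecaster reasoned that two new sigma bonds would outweigh the loss of a weak pi bond of the alkyne. It expected a strongly downhill step, with the azimine starting high in energy.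

The first question is the height of the saddle point. Unless something else is named, an energy here is an electronic energy at ωB97M-V/def2-TZVP on geometries from B3LYP-D3(BJ)/def2-SVP in the gas phase and a barrier is counted from the separated molecules. The calculation gives a barrier of 13.5 kcal/mol at ωB97M-V/def2-TZVP//B3LYP-D3(BJ)/def2-SVP in the gas phase, in electronic energy, above the separated molecules. The blind forecast of 13.0 kcal/mol for the barrier in electronic energy above the separated molecules at ωB97M-V/def2-TZVP//B3LYP-D3(BJ)/def2-SVP in the gas phase was 0.5 kcal/mol too low, which counts as a hit.

A second starting point is the complex of the two partners. The same saddle point carries a barrier of 21.6 kcal/mol at ωB97M-V/def2-TZVP//B3LYP-D3(BJ)/def2-SVP in the gas phase, in electronic energy, above the complex of the two partners. The gap between the two zeros can also be taken at the level of the geometries. Counted from the complex of the two partners the barrier in electronic energy at B3LYP-D3(BJ)/def2-SVP in the gas phase is 10.8 kcal/mol higher than counted from the separated molecules. The depth of the complex is no sharp number here: in a double-zeta basis close partners borrow each other's basis functions, and that lowers both the complex and the transition state by a few kcal/mol against the separated molecules.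

The same structures can then be taken through other levels. Level after level on the same structures (the saddle point and the minima on both sides, from B3LYP-D3(BJ)/def2-SVP), the barrier in electronic energy above the separated molecules in the gas phase reads 6.8 kcal/mol at B3LYP-D3(BJ)/def2-SVP, 14.2 kcal/mol at B3LYP/6-31G(d), 9.8 kcal/mol at M06-2X/6-31G(d), 10.2 kcal/mol at ωB97X-D/def2-SVP and 13.5 kcal/mol at ωB97M-V/def2-TZVP. Taken as a shift, from B3LYP-D3(BJ)/def2-SVP to B3LYP/6-31G(d)//B3LYP-D3(BJ)/def2-SVP the barrier, counted from the separated molecules, rises by 7.4 kcal/mol; both barriers are in electronic energy in the gas phase. Next, from B3LYP-D3(BJ)/def2-SVP to M06-2X/6-31G(d)//B3LYP-D3(BJ)/def2-SVP the barrier, counted from the separated molecules, rises by 3.0 kcal/mol; both barriers are in electronic energy in the gas phase. In the same way, from B3LYP-D3(BJ)/def2-SVP to ωB97X-D/def2-SVP//B3LYP-D3(BJ)/def2-SVP the barrier, counted from the separated molecules, rises by 3.4 kcal/mol; both barriers are in electronic energy in the gas phase.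

A continuum around the molecules comes last. In one solvent, the barrier, counted from the separated molecules, rises by 4.3 kcal/mol on the way from the gas phase into a conductor-like polarizable continuum model of acetonitrile, at B3LYP-D3(BJ)/def2-SVP, in electronic energy, and the barrier, counted from the separated molecules, rises by 3.3 kcal/mol on the way from the gas phase into the SMD (solvation model based on density) continuum model of acetonitrile, at B3LYP-D3(BJ)/def2-SVP, in electronic energy. In the second solvent, the barrier, counted from the separated molecules, rises by 2.4 kcal/mol on the way from the gas phase into a conductor-like polarizable continuum model of toluene, at B3LYP-D3(BJ)/def2-SVP, in electronic energy, and the barrier, counted from the separated molecules, rises by 1.2 kcal/mol on the way from the gas phase into the SMD (solvation model based on density) continuum model of toluene, at B3LYP-D3(BJ)/def2-SVP, in electronic energy.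

Where does the step lead? The path has a reaction energy of -59.7 kcal/mol at B3LYP-D3(BJ)/def2-SVP in the gas phase, in electronic energy, between the minima at the two ends of the path. The step shows a reaction energy of -61.4 kcal/mol at ωB97M-V/def2-TZVP//B3LYP-D3(BJ)/def2-SVP in the gas phase, in electronic energy, between the minima at the two ends of the path. The step also has a reaction energy of -74.0 kcal/mol at ωB97M-V/def2-TZVP//B3LYP-D3(BJ)/def2-SVP in the gas phase, in electronic energy, between the separate, relaxed molecules of the two sides. The blind forecast of -55.0 kcal/mol for the reaction energy in electronic energy between the separate, relaxed molecules of the two sides at ωB97M-V/def2-TZVP//B3LYP-D3(BJ)/def2-SVP in the gas phase was 19.0 kcal/mol too high.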